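`CC(C)C/[C:1]([CH:5]=[CH2:8])=[CH:2]/[C:9](C)=[C:4]=O`

C4-C8 is the bond to be made, and the double bonds to be broken down lie along the chain of `CC(C)C/[C:1]([CH:5]=[CH2:8])=[CH:2]/[C:9](C)=[C:4]=O>>CC(C)C[C:1]1=[CH:5][CH2:8][C:4](=O)[C:9](C)=[CH:2]1`. As drawn, from left to right, this step is a six-electron ring closure of a dienylketene to a cyclohexa-2,4-dienone. The left side is one open-chain molecule. One end of its chain is a ketene, with C4 as the carbon that bears the oxygen and C9 as the carbon that bears a methyl group. The other end is a vinyl group, C5 and C8, and C8 is its terminal methylene carbon. An isobutyl group stands on C1, the carbon that carries the vinyl group. The right side is one cyclic ketone, a six-membered ring with C4 as its carbonyl carbon. C4-C8 is the new bond: it ties the ketene carbon to the methylene end, and the chain closes on itself. No other bond forms, and the drawing shows no bond lost outright. At the ketene end, C4-C9 drops to a single bond. C9-C2 rises to a double bond, and that double bond carries the methyl group on C9. C2-C1 drops to a single bond. C1-C5 rises to a double bond, and the isobutyl group on C1 now stands on it. C5-C8 drops to a single bond, and C8 becomes a ring methylene next to the carbonyl carbon. The geometries, the harmonic frequencies and the energies all come from one level, B3LYP-D3(BJ)/def2-SVP in the gas phase; in this class one molecule becomes another; a reaction energy here is the product side's energy less the reactant side's, taken between the reactant and the product, each at its lowest located minimum. This step has an electronic reaction energy of -32.0 kcal/mol; with zero-point energy it stands at -30.4 kcal/mol: a correction of +1.6 kcal/mol. Zero-point energy is what vibrations hold even at absolute zero; the number of molecules stays the same, so no free motion is traded for vibration: the correction comes from vibrations that have grown stiffer or softer. Across all classes, over 14,077 computed steps in which one molecule becomes another (none larger than 26 non-hydrogen atoms), around a median of 0.0 kcal/mol, four in five of the corrections lie from -0.9 kcal/mol to +1.8 kcal/mol; a step of an unknown class can go by its electronic reaction energy alone, give or take 1.8 kcal/mol. In this class by itself 127 steps are counted: a median correction of +1.8 kcal/mol, with four in five from +1.6 kcal/mol to +2.3 kcal/mol; the step told here stands at the lower end of that range. For a further step of the class: add 1.8 kcal/mol to its electronic reaction energy to obtain the one with zero-point energy; margin 0.5 kcal/mol (how far that range reaches from its median); both margins are on the correction between the two kinds of energy, neither on the level's own error. This step by the coarser rule: -32.0 kcal/mol unchanged, against -30.4 kcal/mol from the calculation, a gap of 1.6 kcal/mol, inside that rule's margin of 1.8 kcal/mol. The class's rule, worked likewise: -32.0 kcal/mol plus 1.8 kcal/mol gives -30.2 kcal/mol, 0.2 kcal/mol from the computed -30.4 kcal/mol, inside the class's margin of 0.5 kcal/mol; the nearer estimate is the class's.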